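Reading `COC[NH2+:9][BH3-:7].C/[N:1]=[CH:2]/C1CC1>>COC[NH:9][BH2:7].C[NH:1][CH2:2]C1CC1` from the left, a methoxymethyl group sits on N9, which also bears H9 and is bonded to B7, and B7 bears H7. N9 is drawn with a formal positive charge and B7 with a formal negative one. In the second molecule, N1 carries a methyl group and is doubly bonded to C2, and C2 carries a cyclopropyl group. The step drawn here, read from left to right, is a transfer of two hydrogens from an amine borane to an imine. The drawing fixes the changes: H9-N9 and B7-H7 break, H9-N1 and H7-C2 form, and C2-N1 drops to a single bond.

The forecaster reasoned that the boron-hydrogen and nitrogen-hydrogen bonds had to stretch at once and that the imine had to begin to pyramidalize. It thought the methyl group would make N1 a better proton acceptor and C2 a poorer hydride acceptor. The forecaster judged that the cyclopropyl group would release electrons mildly into C2 and would give the hydride no help. For the overall energy, the forecaster reasoned that turning an imine into an amine should be clearly downhill. It expected a strong boron-nitrogen interaction in the aminoborane to compensate for the lost dative bond. The forecaster thought that this loss would still cost some energy and temper the release.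

A convention comes first: unless something else is named, an energy here is an electronic energy at ωB97M-V/def2-TZVP on geometries from B3LYP-D3(BJ)/def2-SVP in the gas phase and a barrier is counted from the separated molecules. The saddle point of this step stands at a 15.1 kcal/mol barrier above the separated molecules, in electronic energy at ωB97M-V/def2-TZVP//B3LYP-D3(BJ)/def2-SVP in the gas phase. On the height of this climb, the blind forecast of 24.0 kcal/mol for the barrier in electronic energy above the separated molecules at ωB97M-V/def2-TZVP//B3LYP-D3(BJ)/def2-SVP in the gas phase proved 8.9 kcal/mol too high.

The kinds of energy can now be taken in turn. Zero-point energy brings a 13.1 kcal/mol barrier above the separated molecules, in electronic energy with zero-point energy at ωB97M-V/def2-TZVP//B3LYP-D3(BJ)/def2-SVP in the gas phase. Enthalpy brings a 12.5 kcal/mol barrier above the separated molecules, in enthalpy at ωB97M-V/def2-TZVP//B3LYP-D3(BJ)/def2-SVP in the gas phase. The free energy of activation is the difference in free energy between the saddle point and the starting state. The calculation has a 25.5 kcal/mol barrier above the separated molecules, in free energy (harmonic, 1 atm) at ωB97M-V/def2-TZVP//B3LYP-D3(BJ)/def2-SVP in the gas phase. The treatment of low modes brings a 26.4 kcal/mol barrier above the separated molecules, in free energy (low modes after Grimme, 1 atm) at ωB97M-V/def2-TZVP//B3LYP-D3(BJ)/def2-SVP in the gas phase. The standard state enters with a 23.6 kcal/mol barrier above the separated molecules, in free energy (harmonic, 1 M) at ωB97M-V/def2-TZVP//B3LYP-D3(BJ)/def2-SVP in the gas phase, and with a 24.5 kcal/mol barrier above the separated molecules, in free energy (low modes after Grimme, 1 M) at ωB97M-V/def2-TZVP//B3LYP-D3(BJ)/def2-SVP in the gas phase.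

The count can also start from the complex that the two molecules form. From there the climb is a 23.9 kcal/mol barrier above the complex of the two partners, in electronic energy at ωB97M-V/def2-TZVP//B3LYP-D3(BJ)/def2-SVP in the gas phase. The same zero carries a 22.4 kcal/mol barrier above the complex of the two partners, in free energy (low modes after Grimme, 1 M) at ωB97M-V/def2-TZVP//B3LYP-D3(BJ)/def2-SVP in the gas phase.

What remains is where the step leads. The step has a reaction energy that comes to -18.9 kcal/mol between the minima at the two ends of the path, in electronic energy at ωB97M-V/def2-TZVP//B3LYP-D3(BJ)/def2-SVP in the gas phase. The path also carries a reaction energy that comes to -15.9 kcal/mol between the minima at the two ends of the path, in electronic energy at B3LYP-D3(BJ)/def2-SVP in the gas phase. The step has a reaction energy that comes to -24.5 kcal/mol between the separate, relaxed molecules of the two sides, in electronic energy at ωB97M-V/def2-TZVP//B3LYP-D3(BJ)/def2-SVP in the gas phase. The blind forecast of -18.0 kcal/mol for the reaction energy in electronic energy between the separate, relaxed molecules of the two sides at ωB97M-V/def2-TZVP//B3LYP-D3(BJ)/def2-SVP in the gas phase proved 6.5 kcal/mol too high.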